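`c1(C)cc(C)n(n1)Cc1c[cH:1][c:8]([C:5]([NH:6][c:2]2[cH:4]c(F)cc(F)c2)=[O:7])s1`

How high is the barrier to turning about the bond between C5 and N6 in this amide? The drawing gives the answer its starting point: `c1(C)cc(C)n(n1)Cc1c[cH:1][c:8]([C:5]([NH:6][c:2]2[cH:4]c(F)cc(F)c2)=[O:7])s1`. No bond forms or breaks: this is a rotation about the bond from carbon to nitrogen of an N-aryl amide. The moving part is C5-N6: C5 carries O7 and is bonded to C8 of a thiophene ring, while N6 carries H6 and is bonded to C2 of a difluorophenyl ring. The thiophene ring also bears, through a methylene link, a dimethylpyrazole ring. Both energies and geometries were computed with a neural network potential, OrbMol v2.

The forecaster, given only the drawing and the motion, took C5-N6 as the partial double bond of a secondary amide, whose rotation broke the overlap between the nitrogen lone pair and the carbonyl. It read the start as the less favoured cis-type form, with H6 on the side of O7 and the difluorophenyl ring on the side of the thiophene, where the rings crowded each other, a ring had to twist out of plane, and the carbonyl and nitrogen dipoles aligned poorly. The end form, with C2 beside O7 and H6 beside the thiophene, struck it as the usual extended anilide, whose aryl ring could lie almost flat while the hydrogen on C4 touched O7 weakly, and it therefore judged the motion to run downhill. It then reasoned that an anilide turned more easily than an alkyl amide, as the aryl ring competed for the nitrogen lone pair. The fluorines, by withdrawing electrons, were mistakenly taken to restore part of the donation to the carbonyl and to stiffen the axis a little (such withdrawal in fact draws the lone pair further towards the aryl ring and weakens that donation), while the electron-rich thiophene, donating into the carbonyl, was taken to soften the axis. The barrier from the strained start was then set below that from the stable form by the energy of the downhill step. At the transition state the lost resonance was held to stretch C5-N6 towards a single-bond value.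

The calculation then followed this motion from end to end. The potential mimics ωB97M-V in def2-TZVPD. The side of O7 is held by H6 in the first minimum and by C2 in the second minimum. The zero is the starting form, with gas-phase electronic energy. The rotation requires a climb of 8.7 kcal/mol to the saddle point. The path was traced from one initial conformer. For the barrier the forecast was 12.5 kcal/mol, 3.8 kcal/mol too high. Counted from the start, the final form is 3.5 kcal/mol lower. On end minus start the forecaster gave -3.8 kcal/mol, which is 0.3 kcal/mol too low. The profile also holds a return barrier of 12.2 kcal/mol. Just one of the two ways over the top was followed. At the saddle point C5-N6 measures 1.45 Å; it is 1.38 Å in the first minimum and 1.37 Å in the second minimum. For the axis at the saddle point the forecast was 1.44 Å, 0.01 Å too short. The sum of the three bond angles at N6 is 358° in the first minimum, about 340° in the transition state and 360° in the second minimum. At the saddle point H6 and C2 straddle the carbonyl plane and lean toward O7. The torsion angle O7-C5-N6-H6 reads 71° at the saddle, against about 5° in the first minimum and about 175° in the second minimum. In the first minimum the torsion O7-C5-N6-C2 is about -155°, at the transition state -61°, in the second minimum about -5°. In the first minimum C5-C8 is 1.48 Å, at the saddle point 1.46 Å, in the second minimum 1.48 Å. The group joined through C8-C5 turns as well, and the tilt about C8-C5, counted from flat, goes from about 30° in the first minimum to about 5° at the saddle and to about 15° in the second minimum. The group joined through N6-C2 turns as well, and the departure from flat about N6-C2 runs from about 35° through about 30° at the transition state to about 5°.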